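In `N[CH:2]([NH:5][N:1]=O)[CH3:6]` the carbon C2 has four neighbours: the methyl carbon C6, an amino group, one hydrogen and the nitrogen N5. N5 in turn bears one hydrogen and the nitroso group, whose nitrogen N1 carries a doubly bonded oxygen and no hydrogen. The four labelled heavy atoms thus form an open chain, with C6 at one end and N1 at the other, and these two end atoms have no bond between them in the reactant. The molecule carries no formal charge. The reaction as drawn is `N[CH:2]([NH:5][N:1]=O)[CH3:6]>>[H]/[N:5]=[CH:2]/N.O=[N:1][CH3:6]`. Its class: steps of two public data sets, computed anew, in which bonds between the same elements form, break and change their order in the same pattern.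

One molecule gives two. Two bonds break, C2-C6 and N5-N1, and one bond forms, C6-N1. The methyl group and the nitroso group are joined in the new bond and make up the first product, nitrosomethane, `[CH3:6][N:1]=O`. C2-N5 rises to a double bond in the second product, formamidine, `[H]/[N:5]=[CH:2]/N`, where C2 bears the amino group and its hydrogen, and N5 bears its hydrogen. Neither product carries a formal charge. No hydrogen changes its atom in this step: the three on C6, the one on C2, the one on N5 and the two of the amino group stay where they are as drawn. The amino group stays on C2, and the oxygen stays on N1. At the saddle point the reacting atoms C2, C6, N1 and N5 form a ring of four atoms.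

Gas phase, electronic energies, barriers from the minimum at the reactant end of the path; the geometries come from B3LYP-D3(BJ)/def2-SVP. 78.8 kcal/mol at M06-2X/def2-TZVP, 78.1 kcal/mol at ωB97M-V/def2-TZVP: this step's barrier moves by -0.7 kcal/mol between the two. Eight of ten of the 48 steps of its class computed alike show a move between -1.9 kcal/mol and 0.0 kcal/mol, with a median of -1.0 kcal/mol: this step lies inside that span. For a next step of this class computed alike: add the class's median to the barrier at M06-2X/def2-TZVP and allow for 1.0 kcal/mol: in eight of ten or more of these steps the sum lay that near the barrier at ωB97M-V/def2-TZVP. On this step itself 78.8 kcal/mol with the median added gives 77.8 kcal/mol, 0.3 kcal/mol from the 78.1 kcal/mol at ωB97M-V/def2-TZVP: within that allowance; without the median added the miss is 0.7 kcal/mol; this step is itself among the 48 steps counted.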